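Read from the structures, the reaction `Fc1ccc([C:9]#[N+:2][O-:8])cc1.O=C[C:7](Cl)=[CH2:5]>>O=C[C@:7]1(Cl)[C:9](c2ccc(F)cc2)=[N:2][O:8][CH2:5]1` joins a nitrile oxide to a substituted alkene. On the nitrile oxide, C9 carries a para-fluorophenyl ring and is triply bonded to N2; N2 bears a formal positive charge, and O8, the terminal oxygen on N2, bears a formal negative one. On the alkene, C7 carries a chlorine atom and a formyl group, while C5 is a methylene end with two hydrogens. The chain C9, N2, O8 thus has a carbon at one end and an oxygen at the other, and the alkene offers its two carbons, C7 and C5. In the product as drawn, C9 is bonded to C7 and O8 to C5: the carbon with the aryl ring meets the carbon with the chlorine and the formyl group, and the oxygen meets the methylene end. Two bonds form in the same step, C9-C7 and O8-C5. C9-N2 drops to a double bond, and C7-C5 drops to a single bond. N2 keeps C9 and O8 as its two neighbours on both sides of the arrow. The product contains a ring of five atoms, running C7, C9, N2, O8, C5, with the nitrogen and the oxygen adjacent. The formal charges on N2 and O8 are gone in the drawn product. C7 bears four different groups in the product and is a stereocentre. The fluorine on the aryl ring, the carbon-chlorine bond and the formyl group appear unchanged on both sides. The saddle point of this step has the reacting atoms in a ring of five atoms, and in the transition state the formyl group is s-cis to the reacting C7-C5 double bond. Energies are electronic, at B3LYP-D3(BJ)/def2-SVP; the barrier is counted from the complex of the two partners; each number in a solvent rests on single points at the gas-phase geometries and is set against the gas phase; 0.5 kcal/mol or less counts as about the same. For this step the calculation gives a barrier of 15.3 kcal/mol in the gas phase. In acetonitrile the conductor-like model raises the barrier by 0.3 kcal/mol and SMD raises it by 0.4 kcal/mol: both count as about the same as in the gas phase. In toluene the conductor-like model raises the barrier by 0.2 kcal/mol and SMD raises it by 0.5 kcal/mol: both count as about the same as in the gas phase. Acetonitrile and toluene leave the barrier about where the other does, 0.1 kcal/mol apart, both in the conductor-like model. The charges are IAO charges. The labelled atoms are C9, N2 and O8 of the nitrile oxide and C7 and C5 of the alkene, and at them C9-C7 and O8-C5 form, C9-N2 drops to a double bond and C7-C5 drops to a single bond. The labelled atoms bear 0.14 e less charge, whatever its sign, at the transition state than at the reactant end of the path. In every 100 steps computed alike whose labelled atoms bear over 0.10 e less charge, signs aside, at the transition state, acetonitrile in the conductor-like model lowers the barrier in 31, raises it in 34 and leaves it about the same in 35: this step belongs to the 35 with about the same barrier; in SMD acetonitrile leaves this step's barrier about the same.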